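The bonds to be broken in `C[C:9]1(C)[N:3]=[N:8][C:2]2(CCCCC2)[S:5]1>>C[C:9](C)=[S+:5][C-:2]1CCCCC1.[N:3]#[N:8]` are C9-N3 and N8-C2, and what has to be made is a second bond between C9 and S5 and a third between N3 and N8.

As drawn, from left to right, this step is a loss of dinitrogen from a 2,5-dihydro-1,3,4-thiadiazole to a reactive thiocarbonyl ylide, which goes on to a thiirane in the Barton-Kellogg olefination.

The reactant `CC1(C)N=NC2(CCCCC2)S1` holds two rings, a five-membered one with two nitrogens and one sulfur and a six-membered one of carbon alone, and the two rings share a single carbon. In the labelled drawing `C[C:9]1(C)[N:3]=[N:8][C:2]2(CCCCC2)[S:5]1` that shared carbon is C2, bonded to N8, to S5 and to two methylene groups of the carbocycle. C9 lies on the other side of the sulfur, bonded to N3, to S5 and to two methyl groups. N3 and N8 are joined by a double bond, and S5 is bonded to C2 and C9 alone. One product is dinitrogen, `[N:3]#[N:8]`, made up of N3 and N8 and held by a triple bond. The other product, `C[C:9](C)=[S+:5][C-:2]1CCCCC1`, is an open chain at sulfur, with C2 and C9 as its two ends on S5. C9-S5 rises to a double bond in it. S5 carries a formal positive charge, and C2, with three bonds, carries a formal negative charge.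

One set of geometries, optimised at B3LYP-D3(BJ)/def2-SVP, serves both levels; electronic energies in the gas phase are used throughout; a reaction energy is the difference between the separate, relaxed molecules of the two sides. This step's reaction energy reads 14.2 kcal/mol at M06-2X/def2-TZVP and 17.6 kcal/mol at ωB97M-V/def2-TZVP; that is a shift of +3.4 kcal/mol. Among the 31 steps counted for this class, the median shift is +3.5 kcal/mol, with eight of ten between +2.2 kcal/mol and +4.1 kcal/mol; among those counted, this step lies inside that span. For a further step of this class, its reaction energy at M06-2X/def2-TZVP plus 3.5 kcal/mol stands for the one at ωB97M-V/def2-TZVP, allowing 1.3 kcal/mol, that span's farthest reach from its median; the margin tells how well the one level can stand in for the other in this class, not how accurate either is. For this step the rule yields 14.2 kcal/mol plus 3.5 kcal/mol, that is 17.7 kcal/mol, where ωB97M-V/def2-TZVP gives 17.6 kcal/mol; 0.1 kcal/mol apart, inside the margin.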